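`O=C[C:9]([CH:5]=[CH2:4])=[CH2:8].C1CC1[CH:1]=[S:2]`

We start at the board with the bonds to be made, C4-C1 and C8-S2, in the step `O=C[C:9]([CH:5]=[CH2:4])=[CH2:8].C1CC1[CH:1]=[S:2]>>O=C[C:9]1=[CH:5][CH2:4][C@@H:1](C2CC2)[S:2][CH2:8]1`. On the thiocarbonyl partner, C1-S2 drops to a single bond. On the diene, C4-C5 drops to a single bond, C9-C8 drops to a single bond and C5-C9 rises to a double bond. The step drawn here, read from left to right, is a hetero-Diels-Alder reaction of a diene with a thiocarbonyl compound. C1 keeps its cyclopropyl group and C9 keeps its aldehyde group. Counting round the drawn product, we pass C9, C5, C4, C1, S2 and C8, a six-membered ring.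

At the saddle point the reacting atoms form a ring of six atoms, and this transition state is endo, with cyclopropyl as the reference group. We optimise the saddle point and the minima on both sides at B3LYP-D3(BJ)/def2-SVP, and every other level here is a single point on those geometries. So we write our questions on the board. How high is this barrier? How far does the number differ from level to level, and what becomes of the reaction energy?

Here the level is B3LYP-D3(BJ)/def2-SVP in the gas phase, energies are told in electronic energy and a barrier is measured from the separated molecules, save where something else is named. The calculation gives a barrier of 3.3 kcal/mol in electronic energy above the separated molecules at B3LYP-D3(BJ)/def2-SVP in the gas phase. For the whole step we note a -42.8 kcal/mol reaction energy in electronic energy between the separate, relaxed molecules of the two sides at B3LYP-D3(BJ)/def2-SVP in the gas phase.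

Now we keep the structures and change the level, taking the two levels that share a basis set, and we begin with B3LYP/6-31G(d). Here we find a barrier of 13.2 kcal/mol in electronic energy above the separated molecules at B3LYP/6-31G(d)//B3LYP-D3(BJ)/def2-SVP in the gas phase. Beside it we write a -32.6 kcal/mol reaction energy in electronic energy between the separate, relaxed molecules of the two sides at B3LYP/6-31G(d)//B3LYP-D3(BJ)/def2-SVP in the gas phase. Going from B3LYP-D3(BJ)/def2-SVP to B3LYP/6-31G(d)//B3LYP-D3(BJ)/def2-SVP, in electronic energy in the gas phase, raises the barrier, counted from the separated molecules, by 9.9 kcal/mol.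

What about M06-2X/6-31G(d), on that same basis set? On those geometries we place on the board a barrier of 6.3 kcal/mol in electronic energy above the separated molecules at M06-2X/6-31G(d)//B3LYP-D3(BJ)/def2-SVP in the gas phase. The two sides of the step stand apart by a -46.6 kcal/mol reaction energy in electronic energy between the separate, relaxed molecules of the two sides at M06-2X/6-31G(d)//B3LYP-D3(BJ)/def2-SVP in the gas phase. Going from B3LYP-D3(BJ)/def2-SVP to M06-2X/6-31G(d)//B3LYP-D3(BJ)/def2-SVP, in electronic energy in the gas phase, raises the barrier, counted from the separated molecules, by 3.0 kcal/mol.

We turn to the other basis set with PBE0-D3(BJ)/def2-TZVP. Our next entry is a barrier of 3.5 kcal/mol in electronic energy above the separated molecules at PBE0-D3(BJ)/def2-TZVP//B3LYP-D3(BJ)/def2-SVP in the gas phase. Under it goes a -48.6 kcal/mol reaction energy in electronic energy between the separate, relaxed molecules of the two sides at PBE0-D3(BJ)/def2-TZVP//B3LYP-D3(BJ)/def2-SVP in the gas phase. Going from B3LYP-D3(BJ)/def2-SVP to PBE0-D3(BJ)/def2-TZVP//B3LYP-D3(BJ)/def2-SVP, in electronic energy in the gas phase, moves the barrier, counted from the separated molecules, by 0.2 kcal/mol: the two values count as about the same.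

That leaves one entry, on the same geometries once again. We arrive at a barrier of 9.1 kcal/mol in electronic energy above the separated molecules at ωB97M-V/def2-TZVP//B3LYP-D3(BJ)/def2-SVP in the gas phase. For the step as a whole we add a -45.1 kcal/mol reaction energy in electronic energy between the separate, relaxed molecules of the two sides at ωB97M-V/def2-TZVP//B3LYP-D3(BJ)/def2-SVP in the gas phase. Going from B3LYP-D3(BJ)/def2-SVP to ωB97M-V/def2-TZVP//B3LYP-D3(BJ)/def2-SVP, in electronic energy in the gas phase, raises the barrier, counted from the separated molecules, by 5.8 kcal/mol.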